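Notes on this one, reading the drawing before anything else. In `O=[C:6]=[CH:1]F` the central carbon C6 carries the ketene oxygen and is double-bonded to C1, and C1 carries a fluorine and a hydrogen. In `CC(C)[CH:8]=[O:5]` the aldehyde carbon C8 carries the isopropyl group and a hydrogen and is double-bonded to O5. So the fluorine sits directly on one reacting carbon and the isopropyl group directly on another. The product `CC(C)[C@@H:8]1[O:5][C:6](=O)[C@@H:1]1F` has a four-membered ring. That ring runs through C8, C1, C6 and O5. Two bonds form, C1-C8 and C6-O5. C1-C6 drops to a single bond, and C8-O5 drops to a single bond. The fluorine stays on C1, the isopropyl group stays on C8, and C6 keeps its doubly bonded oxygen.

The forecaster reasoned that C6 would be strongly electrophilic. It reasoned that the fluorine on C1 would make C6 hungrier still. The forecaster expected the isopropyl group to push electron density into the carbonyl and make O5 the nucleophilic end. First contact should therefore be O5 meeting C6. That contact should put negative charge on C1 and the ketene oxygen and positive charge on C8. Only once that separation had developed would C8 swing over to C1 and close the ring. So the forecaster expected C6-O5 to change earlier and C1-C8 later. The forecaster pictured a path in two stages, with the closure of C1-C8 as the second. The forecaster argued that the climb would have to pay for the charge separation with nothing around to stabilise it. It reasoned that the fluorine and the isopropyl group would each ease that cost. The forecaster judged the saddle to be central.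

Now the path, from the reactant end. Unless something else is named, an energy here is an electronic energy at B3LYP-D3(BJ)/def2-SVP in the gas phase, and a barrier is counted from the complex of the two partners. By bond order is meant the Wiberg bond order in the IAO basis, by charge the IAO charge. The things to look at are the two new bonds, the gap between C8 and C1 and the gap between C6 and O5. At 1% of the stretch of the path in which the bonds change the electronic energy at B3LYP-D3(BJ)/def2-SVP in the gas phase is 6.3 kcal/mol above the complex of the two partners, with C1-C8 at 2.93 Å (bond order 0.01), C6-O5 at 2.17 Å (0.12).

Where does the transition state lie? The transition state lies at 47% of the stretch of the path in which the bonds change. The blind forecast that the transition state would be central holds: judged by how far the bond changes have come, the transition state is central.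

At the saddle itself, read the same two contacts again. At 47% of the stretch of the path in which the bonds change the electronic energy at B3LYP-D3(BJ)/def2-SVP in the gas phase is 19.7 kcal/mol above the complex of the two partners, with C1-C8 at 2.46 Å (bond order 0.32), C6-O5 at 1.55 Å (0.67).

How high is this saddle? The calculation gives a 19.7 kcal/mol barrier in electronic energy above the complex of the two partners at B3LYP-D3(BJ)/def2-SVP in the gas phase. Beside it stands a 22.6 kcal/mol barrier in electronic energy above the complex of the two partners at ωB97M-V/def2-TZVP//B3LYP-D3(BJ)/def2-SVP in the gas phase. On the height of the climb, the blind forecast of 30.0 kcal/mol for the barrier in electronic energy above the complex of the two partners at B3LYP-D3(BJ)/def2-SVP in the gas phase was 10.3 kcal/mol too high.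

Do the two new bonds change together or one after the other? C6-O5 is half changed at 38% of the stretch of the path in which the bonds change, and C1-C8 is half changed at 58% of that stretch. The blind forecast that C6-O5 would change before C1-C8 along the path holds: along the path C1-C8 lags behind C6-O5. As for the shape of the path, the forecast that the path would run in two stages does not hold: the path has a single stage.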